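Where, between the two starting molecules and the finished ring, does the transition state of this step lie? Start with the drawing in front of you: `C/[C:5](C(=O)C(F)(F)F)=[S+:9]\[O-:7].FC[C:1]#[CH:3]>>C[C@@:5]1(C(=O)C(F)(F)F)[S:9][O:7][C:1](CF)=[CH:3]1`. As drawn, from left to right, this step is a 1,3-dipolar cycloaddition of a sulfine (a thiocarbonyl oxide) to an alkyne. This sulfine has two forms, and this step starts from the one with the larger group on carbon across from the oxygen; its barrier and reaction energy count from that form alone.

Now read the structures. Look at the two molecules: partner A is `C/[C:5](=[S+:9]\[O-:7])C(=O)C(F)(F)F`, which bears C5, O7 and S9, and partner B is `[CH:3]#[C:1]CF`, which bears C1 and C3. C5 carries a methyl group and a carbonyl group with a trifluoromethyl group on it. It is double-bonded to S9, which holds the formal plus charge, and O7 holds the formal minus charge. In partner B, C1 carries the fluoromethyl group, C3 carries a hydrogen, and a triple bond joins the two. What has to happen? Two bonds form, C5-C3 and O7-C1, and a five-membered ring closes through C5, S9, O7, C1 and C3. C5-S9 drops to a single bond, and C3-C1 becomes a double bond.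

Go to the saddle point. There the reacting atoms form a ring of five atoms, with C5-C3 at 2.18 Å and O7-C1 at 2.16 Å at the transition state. One definition before you go on: by bond order is meant the Wiberg bond order in the IAO basis, by charge the IAO charge, at B3LYP-D3(BJ)/def2-SVP. How far has each new bond come? The optimised structure has a bond order of 0.36 for C5-C3 at the transition state and a bond order of 0.29 for O7-C1. And the bonds already in place between the reacting atoms? You read a bond order of 1.23 for C5-S9, a bond order of 2.45 for C3-C1 and a bond order of 1.18 for S9-O7. Where does this point lie, then? On average the two forming bonds stand at 31% of their change in bond order, and the transition state is early. Along the path the bonds change in one stage.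

That brings you to the energy. Unless the sentence names something else, read every energy as electronic energy at M06-2X/def2-TZVP on geometries from B3LYP-D3(BJ)/def2-SVP in the gas phase and every barrier as measured from the complex of the two partners. How high is the climb? The calculation gives a 27.8 kcal/mol barrier at M06-2X/def2-TZVP//B3LYP-D3(BJ)/def2-SVP in the gas phase, in electronic energy, above the complex of the two partners.

What does it cost to bend each partner into shape, and what does the contact between them contribute? The 16.9 kcal/mol of electronic energy to distort partner A, the 9.3 kcal/mol of electronic energy to distort partner B and the electronic interaction energy of -14.1 kcal/mol between them add up to the barrier of 12.1 kcal/mol in electronic energy above the separated molecules at B3LYP-D3(BJ)/def2-SVP in the gas phase.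

Which partner gives electrons? Partner B has given up 0.08 e of charge at the transition state, and partner A has taken up 0.08 e of charge at the transition state. Among the frontier orbitals, the gap from the HOMO of partner B to the LUMO of partner A at B3LYP-D3(BJ)/def2-SVP, 3.9 eV, is smaller than the gap from the HOMO of partner A to the LUMO of partner B at B3LYP-D3(BJ)/def2-SVP, 7.8 eV.

And where does the step end? You arrive at the ring with a -45.1 kcal/mol reaction energy at M06-2X/def2-TZVP//B3LYP-D3(BJ)/def2-SVP in the gas phase, in electronic energy, between the minima at the two ends of the path.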